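I start with what is drawn. The diene is `[CH:5]1=[CH:2]C2([CH:3]=[CH:9]1)CC2`. Its five-membered ring holds C2, C5, C9 and C3 in a row, and the fifth ring carbon is shared with a cyclopropane. That spiro carbon is the neighbour of both C2 and C3. The other molecule is `COC[CH:6]=[O:1]`. Its carbonyl carbon C6 carries one hydrogen and a methoxymethyl group, and O1 is the carbonyl oxygen. Now the bonds. C2-C6 forms. C3-O1 forms. C5-C9 rises to a double bond. C2-C5 drops to a single bond, C9-C3 drops to a single bond, and C6-O1 drops to a single bond. The product `COC[C@@H]1O[C@H]2C=C[C@@H]1C21CC1` is a bridged bicycle, with the spiro carbon as the one-atom bridge.

How high should the climb be? The forecaster reasoned that the ring already locks the diene ends in the cisoid shape, so that no conformational cost would be paid. It thought a carbonyl a reluctant partner, and it expected scant help from the methoxymethyl group with no acid or metal present. For the reaction energy, the forecaster argued that a strong carbonyl pi bond would be given up and that the bridged product would be burdened, so it expected a weaker release than for an all-carbon case.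

I need a convention before any energy: barriers are counted from the separated molecules; unless something else is named they are given in electronic energy, in the gas phase, at ωB97M-V/def2-TZVP//B3LYP-D3(BJ)/def2-SVP. For this saddle point I then have a barrier of 22.6 kcal/mol in electronic energy above the separated molecules at ωB97M-V/def2-TZVP//B3LYP-D3(BJ)/def2-SVP in the gas phase. The blind forecast of 27.0 kcal/mol for the barrier in electronic energy above the separated molecules at ωB97M-V/def2-TZVP//B3LYP-D3(BJ)/def2-SVP in the gas phase lies 4.4 kcal/mol over the calculated value. Across the whole step the calculation gives a reaction energy in electronic energy between the separate, relaxed molecules of the two sides at ωB97M-V/def2-TZVP//B3LYP-D3(BJ)/def2-SVP in the gas phase that comes to -10.0 kcal/mol. On that quantity, the blind forecast of -14.0 kcal/mol for the reaction energy in electronic energy between the separate, relaxed molecules of the two sides at ωB97M-V/def2-TZVP//B3LYP-D3(BJ)/def2-SVP in the gas phase lies 4.0 kcal/mol under the calculated value.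

Next, the starting point of the count. The two molecules can sit side by side as a complex, and from there the same saddle point shows a barrier of 28.8 kcal/mol in electronic energy above the complex of the two partners at ωB97M-V/def2-TZVP//B3LYP-D3(BJ)/def2-SVP in the gas phase. At the level of the geometries, counted from the complex of the two partners the barrier in electronic energy at B3LYP-D3(BJ)/def2-SVP in the gas phase is 7.6 kcal/mol higher than counted from the separated molecules. One caution: in a basis of this size each partner borrows the other's basis functions once the two are close, which lowers the complex and the transition state by a few kcal/mol against the separated molecules (basis-set superposition).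

Then the level of theory. I fix the geometries and change only the method: keeping the structures of the saddle point and of the minima on both sides as B3LYP-D3(BJ)/def2-SVP gave them, the barrier in electronic energy above the separated molecules in the gas phase is 18.9 kcal/mol at B3LYP-D3(BJ)/def2-SVP, 22.2 kcal/mol at M06-2X/def2-SVP, 19.8 kcal/mol at ωB97M-V/def2-SVP, 24.7 kcal/mol at ωB97X-D/def2-TZVP and 22.6 kcal/mol at ωB97M-V/def2-TZVP. Against the geometry's own level, going from B3LYP-D3(BJ)/def2-SVP to ωB97X-D/def2-TZVP//B3LYP-D3(BJ)/def2-SVP, in electronic energy in the gas phase, raises the barrier, counted from the separated molecules, by 5.8 kcal/mol. Likewise, going from B3LYP-D3(BJ)/def2-SVP to M06-2X/def2-SVP//B3LYP-D3(BJ)/def2-SVP, in electronic energy in the gas phase, raises the barrier, counted from the separated molecules, by 3.3 kcal/mol. The medium comes last. For the polar continuum, going from the gas phase to a conductor-like polarizable continuum model of acetonitrile at B3LYP-D3(BJ)/def2-SVP, in electronic energy, moves the barrier, counted from the separated molecules, by 0.9 kcal/mol, which counts as about the same. For the other one, going from the gas phase to a conductor-like polarizable continuum model of toluene at B3LYP-D3(BJ)/def2-SVP, in electronic energy, moves the barrier, counted from the separated molecules, by 0.5 kcal/mol, which counts as about the same.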